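The question is which bonds change in the step `CC1(c2cccnc2)C[C:6](=[O+:2][O-:5])C1>>CC1(c2cccnc2)C[C:6]2(C1)[O:2][O:5]2`, what stands on each side of it, and where the step stands in its class.

As drawn, from left to right, this step is a closure of a carbonyl oxide to a dioxirane.

One bond has to be made, C6-O5, and C6-O2 drops to a single bond; no bond breaks outright in the drawing. On the left stands a carbonyl oxide whose carbon, C6, is a member of a four-membered carbocycle and carries no hydrogen. C6 is double-bonded to O2, and O2 has a single bond to the terminal oxygen O5. O2 bears the formal positive charge and O5 the formal negative charge. The ring atom across from C6 holds a methyl group and a pyridyl group, and the two ring atoms flanking C6 are methylene carbons. On the right stands a neutral dioxirane, in which C6, O2 and O5 make up a three-membered ring. O5 has one bond on the left and two on the right. C6 on the right has four single bonds, two to the oxygens and two to the methylene carbons, and it is the one atom shared by the three-membered and the four-membered ring, a spiro centre.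

A reaction energy is the difference between the reactant and the product, each at its lowest located minimum; both levels are run on one set of geometries, from B3LYP-D3(BJ)/def2-SVP; the comparison is of electronic energies in the gas phase. This step's reaction energy reads -22.1 kcal/mol at B3LYP-D3(BJ)/def2-SVP and -19.7 kcal/mol at B3LYP-D3(BJ)/def2-TZVP; that is a shift of +2.4 kcal/mol. Over 32 counted steps of this class, the same change of level shifts the reaction energy by +2.0 kcal/mol in the median, by +1.1 kcal/mol to +2.6 kcal/mol in eight of ten; not among those counted, this step lies inside that span. As to a further step of the class, the estimate of the reaction energy at B3LYP-D3(BJ)/def2-TZVP is the value at B3LYP-D3(BJ)/def2-SVP plus 2.0 kcal/mol; 0.9 kcal/mol is the margin, as far as that span reaches from the median; what the margin covers is the shift's spread among the counted steps, not the error of either level. This step by the rule: -22.1 kcal/mol plus 2.0 kcal/mol comes to -20.1 kcal/mol; the calculation at B3LYP-D3(BJ)/def2-TZVP has -19.7 kcal/mol; the difference, 0.4 kcal/mol, is inside the margin; taken over unchanged, the value at B3LYP-D3(BJ)/def2-SVP would lie 2.4 kcal/mol from the one at B3LYP-D3(BJ)/def2-TZVP.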